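Reactant end of the path, the two partners side by side, every bond still as drawn: `c1ccc([C:8]#[N+:6][CH2-:1])cc1.FC(F)C[C:7]#[CH:4]>>FC(F)C[C:7]1=[CH:4][C:8](c2ccccc2)=[N:6][CH2:1]1`. The step drawn here, read from left to right, is a 1,3-dipolar cycloaddition of a nitrile ylide to an alkyne.

Left partner, `[CH2-:1][N+:6]#[C:8]c1ccccc1`: a chain of three heavy atoms, C8, N6 and C1. C8 and N6 are joined by a triple bond, N6 and C1 by a single one. The drawing puts a formal plus on N6 and a formal minus on C1. C8 carries a phenyl group and no hydrogen. C1 is a methylene end with two hydrogens and no other substituent.

Right partner, `[CH:4]#[C:7]CC(F)F`: a terminal alkyne. C4 is the end carbon and holds one hydrogen. C7 is the inner alkyne carbon and holds the one substituent, a difluoroethyl group: a methylene on C7, bonded in turn to a carbon with two fluorines and one hydrogen. The fluorines stand on the second carbon out from C7, and neither alkyne carbon bears a fluorine itself.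

Now the atoms that meet. Two bonds form. C8-C4 forms between the phenyl-bearing end of the ylide and the hydrogen-bearing end of the alkyne. C1-C7 forms between the methylene end of the ylide and the substituted alkyne carbon. Each end of the three-atom chain takes one alkyne carbon, so a ring closes. No bond breaks outright in the drawing. C4-C7, triple in the alkyne, is drawn double in the product. The triple link between C8 and N6 is also drawn double there, and the formal charges are gone.

Product, `FC(F)C[C:7]1=[CH:4][C:8](c2ccccc2)=[N:6][CH2:1]1`: a five-membered ring of four carbons and one nitrogen, running N6, C8, C4, C7, C1 and back to N6. It holds two double bonds, one between C8 and N6, the other between C4 and C7. C1 is still a methylene with its two hydrogens, now sitting between N6 and C7. C4 keeps its hydrogen and stands between the two substituted ring carbons: C8 with the phenyl group, C7 with the difluoroethyl group. Both groups come through the step unchanged.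

How far a bond has come means the share that it has made of its change in Wiberg bond order between the path's two ends; energies are electronic, at B3LYP-D3(BJ)/def2-SVP, in the gas phase, counted from the complex of the two partners. The barrier comes to 10.0 kcal/mol, the reaction energy to -89.9 kcal/mol. The saddle point has C8-C4 at 2.44 Å (bond order 0.21) and C1-C7 at 2.54 Å (bond order 0.19). The 207 steps of its class, computed alike, have a median of 19% for how far the two forming bonds have come at the saddle point, and eight of ten lie between 16% and 20%; here it is 18% on the mean: this step lies inside that span. Of these steps the half with a reaction energy of -86.8 kcal/mol or under has its saddle points at a median of 18%, the other half at 19%: within a point of each other: in this class the two halves do not part; this step is of the more downhill half. Three classes computed alike, in the order of their median reaction energies, each with that median and with the median of how far the bonds have come at its saddle points: this step's class, 207 steps: -86.8 kcal/mol, 19%; a [2+2] cycloaddition of a ketene with an alkene to a cyclobutanone, 53 steps: -28.4 kcal/mol, 41%; a 1,3-dipolar cycloaddition of nitrous oxide to an alkene, 79 steps: +0.9 kcal/mol, 42%. A next step of this step's class has 3 points to allow for around the class's median: eight of ten or more of its steps keep within that. At the more reliable ωB97M-V/def2-TZVP the median reaction energy for the 1,3-dipolar cycloaddition of nitrous oxide to an alkene would be about -5 kcal/mol in place of +0.9 kcal/mol, so over half of the steps counted for it are downhill, not uphill.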